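What sits on the reacting atoms of `C[N+:8](=[CH2:9])[N-:7]C(=O)c1ccccc1`? C9 is a methylene end, carrying two hydrogens and double-bonded to N8. N8 carries a methyl group and the formal positive charge. N7 is bonded to N8, carries the formal negative charge and bears a benzoyl group, attached through its carbonyl carbon, and that carbonyl carbon holds a phenyl ring.

And what sits on the partner, `FC[C:4]#[CH:2]`? C2 is the terminal alkyne carbon and bears a single hydrogen. C4 is the inner alkyne carbon, triple-bonded to C2, and bears a fluoromethyl group: a methylene carbon that holds one fluorine atom.

What does the step make of these two molecules? The reaction as drawn is `C[N+:8](=[CH2:9])[N-:7]C(=O)c1ccccc1.FC[C:4]#[CH:2]>>C[N:8]1[CH2:9][C:4](CF)=[CH:2][N:7]1C(=O)c1ccccc1`.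

The step drawn here, read from left to right, is a 1,3-dipolar cycloaddition of an azomethine imine to an alkyne.

Which atoms join? The two ends of the three-atom unit C9, N8, N7 meet the two alkyne carbons. C9-C4 forms, which ties the methylene end to the substituted alkyne carbon. N7-C2 forms, which ties the acylated nitrogen to the terminal carbon. C9-N8 drops to a single bond, and C4-C2 drops to a double bond.

What is new in the product? `C[N:8]1[CH2:9][C:4](CF)=[CH:2][N:7]1C(=O)c1ccccc1` holds a five-membered ring of N7, N8, C9, C4 and C2, and neither nitrogen bears a formal charge any more. C9 is now a ring methylene group, C4 bears the fluoromethyl group beside its new bond to C9, and C2 bears its hydrogen beside its new bond to N7.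

Gas phase, electronic energies, barriers from the separated molecules; the geometries come from B3LYP-D3(BJ)/def2-SVP.

+3.8 kcal/mol: by so much this step's barrier moves from B3LYP-D3(BJ)/def2-SVP, 2.9 kcal/mol, to B3LYP-D3(BJ)/def2-TZVP, 6.7 kcal/mol. In its class 392 steps are computed alike, median move +4.2 kcal/mol; eight of ten moves range from +3.2 kcal/mol to +5.2 kcal/mol: this step lies inside that span. For a next step computed alike, put the B3LYP-D3(BJ)/def2-TZVP barrier at the B3LYP-D3(BJ)/def2-SVP barrier plus the class's median, allowance 1.0 kcal/mol: no fewer than eight of ten counted steps lay within the allowance. Left as they are, this step's two barriers are 3.8 kcal/mol apart; the median puts the sum at 7.1 kcal/mol, a distance of 0.4 kcal/mol: within the allowance. The 392 steps counted include this step.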